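`CC(=O)OC[C:2](=[O:6])[CH:1]=[C:8]=[O:4].[CH:5]#[CH:10]>>CC(=O)OC[c:2]1[o:6][cH:5][cH:10][c:8](=[O:4])[cH:1]1`

`FC(F)[C:2]([CH:1]=[C:8]=[O:4])=[O:6].[CH:5]#[CH:10]>>FC(F)[c:2]1[cH:1][c:8](=[O:4])[cH:10][cH:5][o:6]1`

The two reactions shown share their class: either one, taken from left to right as drawn, is a [4+2] cycloaddition of an alpha-oxoketene with an alkyne to a 4H-pyran-4-one.

One group separates the two reactions: the acetoxymethyl member carries an acetoxymethyl group where the difluoromethyl member carries a difluoromethyl group. On the left-hand side of each member stand two molecules. One is the alpha-oxoketene, an open chain in which C2 is a ketone carbon double-bonded to O6 and joined through C1 to the ketene carbon C8, which bears O4. The other is the alkyne, with C5 triple-bonded to C10. On the right-hand side of each member stands one molecule, built on a six-membered ring.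

Two bonds form in both members, O6-C5 and C8-C10, and they close that ring, which runs through O6, C5, C10, C8, C1 and C2. No bond between two atoms is gone on the right-hand side. Three bonds of the alpha-oxoketene change as drawn: O6-C2 drops to a single bond, C1-C8 drops to a single bond and C2-C1 rises to a double bond. C5-C10 drops from a triple to a double bond.

The changed group stands on C2 on both sides, first on the ketone carbon and then on the ring carbon between O6 and C1. That places it directly on an atom whose bonds change. C2 is bonded to O6, one end of the new bond O6-C5, and lies two bonds from C8, one end of the new bond C8-C10.

The level B3LYP-D3(BJ)/def2-SVP and the gas phase are common to the four reaction energies; the same structures, optimised at B3LYP-D3(BJ)/def2-SVP, are used for both kinds of energy, and the harmonic frequencies come from that level; a reaction energy is, for both members, the difference between the separate, relaxed molecules of the two sides, left-hand side subtracted from right-hand side; a difference of 1.0 kcal/mol or less is too close to call; above that, the lower reaction energy is the more negative or less positive one; the zero-point-corrected energy of a molecule is its electronic energy together with what its harmonic vibrations hold at absolute zero.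

In electronic energy the reaction energy of the acetoxymethyl member is -61.4 kcal/mol and that of the difluoromethyl member -63.4 kcal/mol; the difluoromethyl member's reaction energy is the lower of the two, by 2.0 kcal/mol.

In the zero-point-corrected energy, -55.1 kcal/mol is computed as the reaction energy of the acetoxymethyl member, -57.1 kcal/mol as that of the difluoromethyl member; the difference comes to 2.0 kcal/mol, and the lower value belongs to the difluoromethyl member.

On paper, the difluoromethyl member's reaction forwards and the acetoxymethyl member's backwards add up to an exchange, whose energy is the difluoromethyl member's reaction energy less the acetoxymethyl member's.

As the kind of energy changes, the acetoxymethyl member's reaction energy shifts by +6.3 kcal/mol, the difluoromethyl member's by +6.3 kcal/mol: the difference stays at -2.0 kcal/mol, the same to the tenth.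

For 333 pairs from 229 reactions of the class, by size, reaction energies shift by 5.6 kcal/mol in the median and differences change by 0.1 kcal/mol; eight in ten differences change by no more than 0.3 kcal/mol; of 217 pairs with a lower member in electronic energy, that member is still the lower in the zero-point-corrected energy in 214, the other one in none, and the call is too close in 3; this pair is part of that count.

On a further pair from this class, no correction is applied: the difference in electronic energy is taken over in the zero-point-corrected energy, and eight times out of ten that misses by 0.3 kcal/mol or less; of the 217 ranked pairs the ranking survives in 214; one reaction energy alone shifts by 5.6 kcal/mol in the median, at least double the 0.1 kcal/mol of a difference; whether the harmonic treatment is right in itself, these counts do not say.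

The rule holds exactly here: the difference is the same to the tenth at both settings; in electronic energy as in the zero-point-corrected energy, the lower reaction energy belongs to the difluoromethyl member.

How often such an estimate holds was counted on some computed cases of the class; for further cases it may hold less often.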